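In `C[C:5](=O)[OH:3].C=[C:1]=[CH:9]C>>C=[C:1]([C:5](C)=O)[C@@H:9](C)[OH:3]`, the bonds that have to be made are C5-C1 and O3-C9, and the bond that has to be broken is C5-O3. The class of this step gathers steps that start from two molecules, drawn from a public data set and recomputed alike, in each of which, as here, a carbon-carbon bond forms, a carbon-oxygen bond forms, a carbon-oxygen bond breaks and a carbon-carbon double bond becomes a single bond. The sorting looks at the changing bonds and at which of them share an atom, at nothing beyond in the molecules; the members hold up to 10 non-hydrogen atoms. One molecule is acetic acid, `C[C:5](=O)[OH:3]`: its carboxyl carbon C5 carries a methyl group, a carbonyl oxygen and the hydroxyl group whose oxygen is O3. The other molecule is the allene `C=[C:1]=[CH:9]C`, a chain of three cumulated carbons with a methylene group at one end and C9 at the other. Its central carbon, C1, has a double bond to each neighbour and bears no hydrogen. C9 carries one hydrogen and a methyl group. Besides the three bonds named, C9-C1 drops to a single bond. At the saddle point C1, C5, O3 and C9 form a ring of four atoms. The product `C=[C:1]([C:5](C)=O)[C@@H:9](C)[OH:3]` is an open chain in which C1 now bears an acetyl group through C5, and C9 now bears the hydroxyl group of O3 and is a stereocentre of one drawn configuration. On geometries from B3LYP-D3(BJ)/def2-SVP throughout: electronic energies in the gas phase, with barriers from the separated molecules. -3.2 kcal/mol: by so much this step's barrier moves from M06-2X/def2-TZVP, 62.3 kcal/mol, to ωB97M-V/def2-TZVP, 59.1 kcal/mol. Over 179 steps of the class, computed alike, that change has a median of -2.8 kcal/mol; its middle eight tenths run from -4.1 kcal/mol to -1.7 kcal/mol: this step lies inside that span. With the median of the class added, the barrier at M06-2X/def2-TZVP met the one at ωB97M-V/def2-TZVP within 1.3 kcal/mol in eight of ten or more of the counted steps; the same sum and allowance serve for a next step computed alike. With nothing added this step's barriers at M06-2X/def2-TZVP and at ωB97M-V/def2-TZVP lie 3.2 kcal/mol apart; the class's median added gives a sum of 59.5 kcal/mol, 0.4 kcal/mol away: within the allowance. This step is itself among the 179 steps counted.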